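A: On the left of `C[N+:7]([C-:2](C1OCCO1)[CH:1]=[CH2:9])=[CH2:5]>>C[N:7]1[C:2](C2OCCO2)=[CH:1][CH2:9][CH2:5]1`, C2 carries the formal negative charge, the dioxolane ring and a vinyl group made up of C1 and C9. C2 is also bonded to N7. N7 carries the formal positive charge and a methyl group, and it is double-bonded to the methylene end C5.

B: And on the right?

A: The right side is a ring holding N7, C2, C1, C9 and C5, with the dioxolane ring still on C2 and the methyl group still on N7. C5-C9 forms. C2-C1 rises to a double bond. N7-C5 and C1-C9 each drop to a single bond. The formal charges are gone.

A: The step drawn here, read from left to right, is a 1,5-electrocyclisation of a C-vinyl azomethine ylide.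

B: Then what is open? How high is the saddle point between these two ends? Does the quoted barrier change with the method or the surrounding medium? And where does the step end up?

A: We need a convention to speak of any height. The level is ωB97M-V/def2-TZVP//B3LYP-D3(BJ)/def2-SVP in the gas phase and the energies are given in electronic energy, unless something else is named; a barrier is counted from the reactant at its lowest located minimum. For this step the calculation gives a barrier of 7.7 kcal/mol in electronic energy above the reactant at its lowest located minimum at ωB97M-V/def2-TZVP//B3LYP-D3(BJ)/def2-SVP in the gas phase.

B: That number rests on one set of structures. What becomes of the height when those structures stay and only the energy method changes?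

A: Side by side, keeping the structures of the saddle point and of the minima on both sides as B3LYP-D3(BJ)/def2-SVP gave them, the barrier in electronic energy above the reactant at its lowest located minimum in the gas phase is 9.9 kcal/mol at B3LYP-D3(BJ)/def2-SVP, 8.6 kcal/mol at M06-2X/6-311+G(d,p), 9.7 kcal/mol at M06-2X/def2-TZVP, 8.1 kcal/mol at ωB97X-D/6-311+G(d,p) and 7.7 kcal/mol at ωB97M-V/def2-TZVP.

B: Take the method behind the geometries as the reference. How far do the shifts go?

A: Take three of them one at a time. In electronic energy in the gas phase, the change from B3LYP-D3(BJ)/def2-SVP to M06-2X/6-311+G(d,p)//B3LYP-D3(BJ)/def2-SVP lowers the barrier, counted from the reactant at its lowest located minimum, by 1.3 kcal/mol. Next, in electronic energy in the gas phase, the change from B3LYP-D3(BJ)/def2-SVP to M06-2X/def2-TZVP//B3LYP-D3(BJ)/def2-SVP moves the barrier, counted from the reactant at its lowest located minimum, by 0.2 kcal/mol, which counts as about the same. And for the third, in electronic energy in the gas phase, the change from B3LYP-D3(BJ)/def2-SVP to ωB97X-D/6-311+G(d,p)//B3LYP-D3(BJ)/def2-SVP lowers the barrier, counted from the reactant at its lowest located minimum, by 1.8 kcal/mol.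

B: All of that refers to an isolated molecule. What does a continuum around it do to the height?

A: There are two solvents, with two models each. Going from the gas phase to a conductor-like polarizable continuum model of acetonitrile at B3LYP-D3(BJ)/def2-SVP, in electronic energy, raises the barrier, counted from the reactant at its lowest located minimum, by 2.1 kcal/mol. With the second model of that solvent, going from the gas phase to the SMD (solvation model based on density) continuum model of acetonitrile at B3LYP-D3(BJ)/def2-SVP, in electronic energy, raises the barrier, counted from the reactant at its lowest located minimum, by 1.6 kcal/mol. For the other solvent, going from the gas phase to a conductor-like polarizable continuum model of toluene at B3LYP-D3(BJ)/def2-SVP, in electronic energy, raises the barrier, counted from the reactant at its lowest located minimum, by 1.1 kcal/mol. With its second model, going from the gas phase to the SMD (solvation model based on density) continuum model of toluene at B3LYP-D3(BJ)/def2-SVP, in electronic energy, moves the barrier, counted from the reactant at its lowest located minimum, by 0.6 kcal/mol, which counts as about the same.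

B: Where does the step lead, then?

A: The step has a reaction energy in electronic energy between the minima at the two ends of the path at B3LYP-D3(BJ)/def2-SVP in the gas phase that comes to -39.9 kcal/mol. The same step shows a reaction energy in electronic energy between the minima at the two ends of the path at ωB97M-V/def2-TZVP//B3LYP-D3(BJ)/def2-SVP in the gas phase that comes to -47.4 kcal/mol.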